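Two bonds to track in `CCOC(=O)/[C:8](=[CH:3]/[CH-:4][N+:7](C)=[CH2:9])[CH3:6]>>CCOC(=O)[C:8](/[CH:3]=[CH:4]\[N:7](C)[CH3:9])=[CH2:6]`: H6-C6 breaks and H6-C9 forms.

As drawn, from left to right, this step is a [1,6] shift of hydrogen from a methyl group, cis to the dipole on the far carbon of the vinyl group, to the methylene end of a vinyl azomethine ylide, giving an N-methyl-1-aminodiene.

Reading the drawing: C6 is the methyl carbon on C8, and C8 also carries the ester group. C8 is double-bonded to C3, C3 is joined to C4, C4 is joined to N7, and N7 is double-bonded to C9, with a methyl group as its other substituent. C4 carries the formal minus and N7 the formal plus. H6 has to get from C6 to C9. The product carries no formal charges: C6-C8 rises to a double bond, C3-C4 rises to a double bond, C8-C3 drops to a single bond and N7-C9 drops to a single bond. C9 ends up as a second methyl group on N7.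

The saddle point and the minima on both sides were optimised at B3LYP-D3(BJ)/def2-SVP in gas phase. Two other levels are single points on those geometries: B3LYP/6-31G(d) and PBE0-D3(BJ)/def2-SVP. What I want to pin down: how far does the barrier for moving H6 differ from level to level? And what does each level give for the reaction energy?

Convention for these notes: energies are given in electronic energy at B3LYP-D3(BJ)/def2-SVP in the gas phase and a barrier is counted from the minimum at the reactant end of the path, unless something else is named.

Shifts before absolute values. From B3LYP-D3(BJ)/def2-SVP to B3LYP/6-31G(d)//B3LYP-D3(BJ)/def2-SVP the barrier, counted from the minimum at the reactant end of the path, moves by 0.6 kcal/mol: the two values count as about the same; both barriers are in electronic energy in the gas phase. On to the other single point, where from B3LYP-D3(BJ)/def2-SVP to PBE0-D3(BJ)/def2-SVP//B3LYP-D3(BJ)/def2-SVP the barrier, counted from the minimum at the reactant end of the path, falls by 1.7 kcal/mol; both barriers are in electronic energy in the gas phase.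

With the shifts noted, now the barriers themselves for H6 passing from C6 to C9. Level after level on the same structures (the saddle point and the minima on both sides, from B3LYP-D3(BJ)/def2-SVP), the barrier in electronic energy above the minimum at the reactant end of the path in the gas phase reads 4.5 kcal/mol at B3LYP-D3(BJ)/def2-SVP, 5.1 kcal/mol at B3LYP/6-31G(d) and 2.8 kcal/mol at PBE0-D3(BJ)/def2-SVP.

Now the reaction energies, with the neutral product as the end point. In the same order of levels, the step comes with a reaction energy of -16.1 kcal/mol in electronic energy between the minima at the two ends of the path at B3LYP-D3(BJ)/def2-SVP in the gas phase. Next in line is a reaction energy of -17.2 kcal/mol in electronic energy between the minima at the two ends of the path at B3LYP/6-31G(d)//B3LYP-D3(BJ)/def2-SVP in the gas phase. The last entry is a reaction energy of -16.1 kcal/mol in electronic energy between the minima at the two ends of the path at PBE0-D3(BJ)/def2-SVP//B3LYP-D3(BJ)/def2-SVP in the gas phase.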